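Which bonds change in the step `F[C:8]1=[CH:4][CH2:2][C:1](=[O:7])[CH2:6]1>>[O+:7]#[C-:1].F[C:8]([CH:4]=[CH2:2])=[CH2:6]`, and how high is its barrier?

The reactant `[O:7]=[C:1]1[CH2:2][CH:4]=[C:8](F)[CH2:6]1` is a five-membered ring of carbon atoms, running C1, C2, C4, C8, C6 and back to C1. C1 is the carbonyl carbon and carries O7. It stands between two methylene groups, C2 and C6. The ring double bond joins C4 to C8. C4 bears a hydrogen and C8 bears the fluorine. The two methylene groups therefore have different neighbours: C2 is attached to the carbon with the hydrogen, and C6 to the carbon with the fluorine.

The product side holds two molecules. One is `[C-:1]#[O+:7]`, carbon monoxide, made of C1 and O7. The other is the open chain `[CH2:2]=[CH:4][C:8](=[CH2:6])F`, made of the remaining four ring carbons, with the fluorine still on C8. Setting the two sides against each other atom by atom gives the answer to the first part of the question. C2-C1 breaks and C6-C1 breaks, so the carbonyl carbon leaves the ring with its oxygen. No bond forms between atoms that were unconnected in the reactant. C1-O7 rises to a triple bond. In the chain, C2-C4 rises to a double bond, C8-C6 rises to a double bond, and C4-C8 drops to a single bond. C2 and C6 end up as the two terminal methylene carbons of the chain, and the fluorine-bearing C8 is an inner carbon. All six changes belong to the same step.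

No structure was relaxed in a solvent: each number there rests on single points at the gas-phase geometries and is set against the gas phase; energies are electronic, at B3LYP-D3(BJ)/def2-SVP, the barrier counted from the minimum at the reactant end of the path; 0.5 kcal/mol or less counts as about the same. The calculation gives this step a barrier of 52.7 kcal/mol in the gas phase. With the conductor-like model, acetonitrile raises the barrier by 1.9 kcal/mol; toluene raises it by 1.1 kcal/mol. With SMD, acetonitrile raises the barrier by 3.8 kcal/mol; toluene raises it by 3.1 kcal/mol. For toluene SMD leaves the barrier 2.0 kcal/mol above the conductor-like model's, the larger of the two gaps between the models. Charges are IAO charges. The labelled atoms are the ring carbons C1, C2, C4, C6 and C8 and the carbonyl oxygen O7: C2-C1 and C6-C1 break, C2-C4 and C8-C6 rise to double bonds, C4-C8 drops to a single bond, and C1-O7 rises to a triple bond. Signs aside, the labelled atoms bear 0.40 e less charge at the transition state than at the reactant end of the path. Take 100 steps computed alike whose labelled atoms bear over 0.10 e less charge, signs aside, at the transition state: acetonitrile in the conductor-like model lowers the barrier in 31 of them, leaves it about the same in 36 and raises it in 33; this step is among the 33 with the higher barrier; in SMD acetonitrile raises this step's barrier.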